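Let us put the step on the board: `[H]/N=[CH:2]\[C:3](=[O:7])/[C:9](O)=[C:5](\C)N>>[H]/N=[CH:2]\[C:5](C)(N)[C:9](O)=[C:3]=[O:7]`.

The forecaster pictured a migration in which C2 and its imine nitrogen would travel from C3 across to C5. Let us read the drawing with that in mind. C3 carries O7, C2 and C9. C9 carries a hydroxyl group and a double bond to C5, and C5 carries a methyl group and an amino group. Going to the right-hand side, C5-C2 forms and C3-C2 breaks. C9-C5 drops to a single bond and C9-C3 rises to a double bond. We end with C3 as the central carbon of a ketene and C5 as a saturated carbon with four substituents.

The forecaster mistakenly reasoned that the amino group on C5 and the hydroxyl group on C9 should make C5 a strongly nucleophilic enamine carbon, though an enamine is nucleophilic at the carbon away from its nitrogen, here C9. It reasoned that C2, as an imine carbon, should be electron-poor. On those premises it pictured C5 attacking C2 while the electrons of the C3-C2 bond would flow back onto C3 and O7. The forecaster thought that this push and pull should allow a bridged and zwitterion-like transition state. The forecaster argued that the step should still be clearly uphill, because a conjugated reactant would trade its extended system for a cumulated ketene and an isolated quaternary carbon. It concluded that the barrier should reflect that cost. The forecaster judged the transition state to be late, with the forming C5-C2 bond a little shorter than the breaking C3-C2 bond.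

Now we leave the forecast and take the energies. The level is ωB97M-V/def2-TZVP//B3LYP-D3(BJ)/def2-SVP in the gas phase and the energies are given in electronic energy, unless something else is named; a barrier is counted from the minimum at the reactant end of the path. Across the step the calculation finds a 25.7 kcal/mol reaction energy in electronic energy between the minima at the two ends of the path at ωB97M-V/def2-TZVP//B3LYP-D3(BJ)/def2-SVP in the gas phase. The path runs in one stage. The climb to the saddle point comes out as a barrier of 72.2 kcal/mol in electronic energy above the minimum at the reactant end of the path at ωB97M-V/def2-TZVP//B3LYP-D3(BJ)/def2-SVP in the gas phase. The blind forecast of 45.0 kcal/mol for the barrier in electronic energy above the minimum at the reactant end of the path at ωB97M-V/def2-TZVP//B3LYP-D3(BJ)/def2-SVP in the gas phase lies 27.2 kcal/mol under the calculated value.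

Let us draw the saddle point itself. Four of the five labelled atoms form a ring there, and the C3-O7 bond, which changes only in its computed order, lies outside it. We begin with the bond that is lost. The starting structure has C3-C2 at 1.50 Å at the reactant end of the path, and the saddle point has C3-C2 at 1.91 Å at the transition state. The forecast of 2.05 Å for C3-C2 is 0.14 Å longer than the calculated value and counts as a hit.

The other bond on the board is the new one, C5-C2. The product structure carries C5-C2 at 1.54 Å at the product end of the path, and the saddle point carries C5-C2 at 2.08 Å at the transition state. The forecast of 1.95 Å for C5-C2 is 0.13 Å shorter than the calculated value and counts as a hit. Side by side, C5-C2 at the transition state, 2.08 Å, is longer than C3-C2, 1.91 Å. The forecast that C5-C2 would be the shorter of the two does not hold.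

Lengths alone leave us wanting a second measure for these bonds, so we write down a definition: by bond order is meant the Wiberg bond order in the IAO basis, by charge the IAO charge, at B3LYP-D3(BJ)/def2-SVP. The optimised structure has C5-C2 with a bond order of 0.37 at the transition state and C3-C2 with a bond order of 0.44. The neighbouring bonds are C9-C3 with a bond order of 1.48, C3-O7 with a bond order of 1.77 and C9-C5 with a bond order of 1.03. C5-C2 stands at 39% of its change in bond order, and C3-C2 stands at 55% of its change in bond order. On average the two forming and breaking bonds stand at 47% of their change in bond order. We also note a synchronicity of 0.84 at the transition state.

That brings us to the position of the saddle point along the path. The blind forecast that the transition state would be late does not hold: this is a central transition state.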